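`CO[C@:7]1(C)[CH:5]=[CH:8][C:1]1=O`

Which bonds have to be made and broken among C1, C5, C7 and C8 in `CO[C@:7]1(C)[CH:5]=[CH:8][C:1]1=O>>CO/[C:7](C)=[CH:5]\[CH:8]=[C:1]=O`?

The step drawn here, read from left to right, is an electrocyclic ring opening of a cyclobutenone to a vinylketene.

The reactant holds a ring of four carbon atoms, with C1, C8, C5 and C7 in that sequence around it. C1 is the carbonyl carbon: it carries its oxygen by a double bond and is joined within the ring to C7 and C8. C8 and C5 each bear one hydrogen and are linked by the one double bond of the ring. C7 is the saturated ring atom. It bears a methoxy group and a methyl group, it is joined to C1 and C5, and with four different substituents it is a stereocentre as drawn.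

Each of the four ring bonds takes part in the step. C1-C7, the bond between the carbonyl carbon and the carbon with the two substituents, breaks, and the ring opens there. No bond forms between atoms that are apart in the reactant. C1-C8 rises to a double bond. C5-C7 rises to a double bond. C8-C5 drops to a single bond.

The product is an open chain of the same four carbons, C7, C5, C8 and C1, and what is new in it is its pair of double bonds. C1 now bears two double bonds, one to its oxygen and one to C8. C7 carries the methoxy and methyl groups on its double bond to C5, and as drawn the methoxy group and C8 lie on the same side of that double bond. The methoxy group, the methyl group and both hydrogens stay on the atoms that held them in the reactant.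

Both barriers count from the reactant at its lowest located minimum, at B3LYP-D3(BJ)/def2-SVP, with geometries and harmonic frequencies of that level, as an ideal gas at 298.15 K and 1 atm; in this class one molecule passes through the saddle point. From electronic to Gibbs free energy a barrier adds three changes: zero-point energy, thermal enthalpy, and entropy times minus the temperature. In electronic energy 31.1 kcal/mol, in free energy 28.9 kcal/mol: this reaction's correction comes to -2.2 kcal/mol. The entropy term alone comes to -0.4 kcal/mol: a single molecule keeps its translation and nearly all its rotation on the way to the saddle point. 606 reactions counted for the class: a median correction of -1.8 kcal/mol, four in five between -2.4 kcal/mol and -1.3 kcal/mol; here it lies inside that range. Among these reactions a correction of -1.8 kcal/mol brought the electronic barrier to the one in free energy, within a margin of 0.6 kcal/mol, in at least four cases in five. Here: 29.3 kcal/mol with the median correction, 28.9 kcal/mol by the calculation: 0.4 kcal/mol apart, inside the margin.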